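The bond to make in `C[N+:5]([C-:2](F)[CH:6]=[CH2:1])=[CH2:9]>>C[N:5]1[C:2](F)=[CH:6][CH2:1][CH2:9]1` is C9-C1, and no bond has to be broken outright. The rest is a reshuffling of the bonds already there. N5-C9 drops to a single bond, C6-C1 drops to a single bond, and C2-C6 rises to a double bond. On the left, N5 carries the positive charge and a methyl group, and a double bond ties it to the methylene end C9. C2 carries the negative charge and the fluorine, and it holds the vinyl group made up of C6 and C1. The chain C9, N5, C2, C6, C1 runs through five atoms, so joining its two methylene ends gives a five-membered ring, with the fluorine still on C2 and the methyl group still on N5.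

The step drawn here, read from left to right, is a 1,5-electrocyclisation of a C-vinyl azomethine ylide.

The saddle point and the minima on both sides were optimised at B3LYP-D3(BJ)/def2-SVP, and every other level here is a single point on those structures. Anyone planning around this ring closure has two questions. How high is the barrier to closing C9-C1? And how far does that number differ from one level to another?

To start with the bookkeeping, energies are given in electronic energy at B3LYP-D3(BJ)/def2-SVP in the gas phase, unless something else is named, and a barrier is counted from the reactant at its lowest located minimum. The ring closure costs a 10.3 kcal/mol barrier in electronic energy above the reactant at its lowest located minimum at B3LYP-D3(BJ)/def2-SVP in the gas phase. The first single point on these structures gives a 9.0 kcal/mol barrier in electronic energy above the reactant at its lowest located minimum at PBE0-D3(BJ)/def2-SVP//B3LYP-D3(BJ)/def2-SVP in the gas phase. The second gives a 7.9 kcal/mol barrier in electronic energy above the reactant at its lowest located minimum at ωB97X-D/def2-SVP//B3LYP-D3(BJ)/def2-SVP in the gas phase. The third differs in basis set as well and gives an 8.3 kcal/mol barrier in electronic energy above the reactant at its lowest located minimum at ωB97M-V/def2-TZVP//B3LYP-D3(BJ)/def2-SVP in the gas phase.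

Now the whole reaction, from the open-chain ylide to the ring. The level of the geometry puts the two ends at a reaction energy of -39.8 kcal/mol in electronic energy between the separate, relaxed molecules of the two sides at B3LYP-D3(BJ)/def2-SVP in the gas phase. The first single point yields a reaction energy of -46.4 kcal/mol in electronic energy between the separate, relaxed molecules of the two sides at PBE0-D3(BJ)/def2-SVP//B3LYP-D3(BJ)/def2-SVP in the gas phase. Next comes a reaction energy of -49.8 kcal/mol in electronic energy between the separate, relaxed molecules of the two sides at ωB97X-D/def2-SVP//B3LYP-D3(BJ)/def2-SVP in the gas phase. The third single point yields a reaction energy of -48.2 kcal/mol in electronic energy between the separate, relaxed molecules of the two sides at ωB97M-V/def2-TZVP//B3LYP-D3(BJ)/def2-SVP in the gas phase.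

Back to the barrier, with each single point set against the level that supplied the structures. In electronic energy in the gas phase, the change from B3LYP-D3(BJ)/def2-SVP to PBE0-D3(BJ)/def2-SVP//B3LYP-D3(BJ)/def2-SVP lowers the barrier, counted from the reactant at its lowest located minimum, by 1.3 kcal/mol. Taking the next one, in electronic energy in the gas phase, the change from B3LYP-D3(BJ)/def2-SVP to ωB97X-D/def2-SVP//B3LYP-D3(BJ)/def2-SVP lowers the barrier, counted from the reactant at its lowest located minimum, by 2.4 kcal/mol. For the third, in electronic energy in the gas phase, the change from B3LYP-D3(BJ)/def2-SVP to ωB97M-V/def2-TZVP//B3LYP-D3(BJ)/def2-SVP lowers the barrier, counted from the reactant at its lowest located minimum, by 2.0 kcal/mol.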